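I begin with what the forecaster could see. It had the two reactants, `N[CH:1]=[O:5]` and `C=[CH:8][NH:4][NH2:2]`, and the two products, `C=[CH:8][CH:1](N)[OH:5]` and `[H]/[N:2]=[N:4]\[H]`. It had the list of bonds that change. It had no energy, no length and no bond order from any calculation.

I read the structures myself. C8-C1 forms. H2-O5 forms. N4-C8 breaks. N2-H2 breaks. In the reactant C1 carries an amino group and a double bond to O5. In the product C1-O5 drops to a single bond. In the product N4-N2 rises to a double bond. The reacting atoms are C1, O5, H2, N2, N4 and C8. At the transition state they form a ring of six atoms.

Now the forecaster's reasoning toward a barrier. The forecaster reasoned that the amino group on C1 feeds electron density into the carbonyl group. It thought that C1 would therefore be a weak acceptor, which should push the barrier up. The forecaster argued that N4 pushes density toward the vinyl group, and mistakenly concluded that C8 should be nucleophilic, when such donation makes the terminal carbon the nucleophilic one. It thought that the bond between N2 and H2 would be weak, which should ease the hydrogen transfer. Weighing these, the forecaster expected a barrier that could be reached.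

Then the lengths. The forecaster expected the new carbon-carbon bond to be long at the transition state, as it thought usual for a cyclic hydrogen transfer. It expected the nitrogen-carbon bond to be stretched only a little beyond a single bond. The forecaster reasoned that bond making and bond breaking would both be partly done. It guessed a central transition state.

The energies are electronic energies at B3LYP-D3/TZVP in the gas phase, each side as the set optimised it, each molecule on its own: the energies and the saddle point come from the RGD1 data set, which assigned the saddle point to this reaction with a trained classifier and reports no path followed from it at a DFT level. Ours are the bond orders (Wiberg, IAO basis) and the IAO charges, at B3LYP-D3(BJ)/def2-SVP on the set's geometries.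

I take the geometry before the energy. For the new carbon-carbon bond the optimised saddle point has a C8-C1 distance of 1.84 Å at the transition state. The forecast of 2.15 Å for C8-C1 came out 0.31 Å too long. Its bond order comes next: the calculation has C8-C1 with a bond order of 0.59.

Next the bond that breaks at the same carbon. The saddle point shows an N4-C8 distance of 2.06 Å. On that length, the forecast of 1.95 Å for N4-C8 came out 0.11 Å too short, which counts as a hit. I also note N4-C8 with a bond order of 0.42.

Now the hydrogen. Its two contacts are an N2-H2 distance of 1.13 Å and an H2-O5 distance of 1.38 Å. I commit to nothing beyond those two lengths and go on.

How far has each bond come? For the two bonds at C8: C8-C1 has made 61% of its change in bond order, and N4-C8 has made 64% of its change in bond order. At the transition state, N4-C8 and C8-C1 are about equally far along. For the two bonds at H2: N2-H2 has made 33% of its change in bond order at the transition state, and H2-O5 has made 32% of its change in bond order. Between the heavy atoms and the hydrogen, C8-C1 is further along than N2-H2 at the transition state. At the transition state, H2-O5 is less advanced than N4-C8. Over all four, on average the four forming and breaking bonds stand at 47% of their change in bond order at the transition state. As to where the saddle point stands, the blind forecast that the transition state would be central holds: the saddle point is central.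

Two bonds only change their order. I find N4-N2 with a bond order of 1.46 at the transition state and C1-O5 with a bond order of 1.28.

The energies remain. From reactants to products the calculation gives a 33.6 kcal/mol reaction energy. The back reaction has a reverse barrier above the separate products that comes to 41.5 kcal/mol. In the forward direction the saddle point stands at a barrier of 75.1 kcal/mol above the separate reactants. The blind forecast of 30.0 kcal/mol for the barrier came out 45.1 kcal/mol too low. A second calculation, at the more reliable ωB97M-V/def2-TZVP//B3LYP-D3(BJ)/def2-SVP and with each molecule at its lowest located minimum, gives this step a forward barrier of 85.9 kcal/mol.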